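`O=[C:9]=[CH:4]F.COc1ccccc1[CH:1]=[O:5]>>COc1ccccc1[C@H:1]1[C@H:4](F)[C:9](=O)[O:5]1`

`C[CH:4]=[C:9]=O.COc1ccccc1[CH:1]=[O:5]>>COc1ccccc1[C@@H:1]1[C@@H:4](C)[C:9](=O)[O:5]1`

Each of the two reactions drawn here, read from left to right, is a [2+2] cycloaddition of a ketene with a carbonyl compound to a beta-lactone.

Only one thing differs between the two drawings: the ketene carbon C4 carries a fluoro group in the fluoro member and a methyl group in the methyl member. The group is bonded directly to C4, an atom that takes a new bond, and stands next to C9. So the ketene is fluoroketene in one member and methylketene in the other. In both, C4 also has one hydrogen and is double-bonded to C9, and C9 is double-bonded to its own oxygen. The partner is the same aldehyde in both: a benzaldehyde with a methoxy group on the ring carbon next to the one holding C1, and C1 is double-bonded to O5. Two bonds form in each reaction: C4-C1 forms and C9-O5 forms. C4-C9 drops to a single bond, and C1-O5 drops to a single bond. Each product is a beta-lactone, with a four-membered ring. Going round that ring: C1 holds the methoxyphenyl group and one hydrogen, C4 holds the fluoro or methyl group and one hydrogen, and C9 is the carbonyl carbon bonded to O5.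

At 1.0 kcal/mol or less a gap counts as too close to call; for either member a barrier is the height above the separated molecules; the barriers are told in electronic energy, in the gas phase; no structure is optimised anew for either level: the geometries are those of B3LYP-D3(BJ)/def2-SVP.

For the fluoro member the barrier at B3LYP-D3(BJ)/def2-SVP is 2.9 kcal/mol, for the methyl member it is 13.5 kcal/mol, a gap of 10.6 kcal/mol with the fluoro member as the lower.

At ωB97M-V/def2-TZVP the barrier is 8.1 kcal/mol for the fluoro member and 20.3 kcal/mol for the methyl member: the two lie 12.2 kcal/mol apart, and the fluoro member has the lower barrier.

From B3LYP-D3(BJ)/def2-SVP to ωB97M-V/def2-TZVP the fluoro member's barrier moves by +5.2 kcal/mol and the methyl member's by +6.8 kcal/mol: the gap (the methyl member's barrier less the fluoro member's) goes from +10.6 kcal/mol to +12.2 kcal/mol and so moves by 1.6 kcal/mol.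

Over 461 counted pairs, made of 357 reactions of this class, a single barrier moves by a median of 4.7 kcal/mol, the gap of a pair by a median of 0.7 kcal/mol, signs left aside; eight of ten gaps keep within 1.5 kcal/mol; of the 338 pairs whose gap is called at B3LYP-D3(BJ)/def2-SVP, the order is kept at ωB97M-V/def2-TZVP by 306, turned round by 4 and too close to call for 28; the count holds this pair too.

If a further pair of this class is in question, what the gap is at B3LYP-D3(BJ)/def2-SVP serves as the estimate at ωB97M-V/def2-TZVP, and 1.5 kcal/mol is what eight of ten keep within; the barriers themselves move at least twice as far: 4.7 kcal/mol in the median against 0.7 kcal/mol; these numbers are on the change of level alone, not on how true either level is.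

The gap of this pair moves by 1.6 kcal/mol, which lies beyond the 1.5 kcal/mol of eight in ten; the pair's order holds: the fluoro member has the lower barrier at B3LYP-D3(BJ)/def2-SVP and at ωB97M-V/def2-TZVP.

How often such an estimate holds was counted on some computed cases of the class; for further cases it may hold less often.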